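`Br[C:1]#[N+:9][O-:7].CS[C:3](C)=[CH2:5]`

Look with me at the ring of five atoms in which the bonds change: C1, N9, O7, C3 and C5. Three of them come from one molecule and two from the other. Here is the reaction as drawn: `Br[C:1]#[N+:9][O-:7].CS[C:3](C)=[CH2:5]>>CS[C@@:3]1(C)[O:7][N:9]=[C:1](Br)[CH2:5]1`. The step drawn here, read from left to right, is a 1,3-dipolar cycloaddition of a nitrile oxide to an alkene.

Take the left side atom by atom. In `Br[C:1]#[N+:9][O-:7]`, C1 carries the bromine and is joined by a triple bond to N9, N9 carries O7, and O7 bears the formal negative charge while N9 bears the formal positive one. In `CS[C:3](C)=[CH2:5]`, C5 is a methylene end, joined by a double bond to C3, and C3 carries a methyl group and a sulfur atom with a methyl group of its own. Now read the right side, `CS[C@@:3]1(C)[O:7][N:9]=[C:1](Br)[CH2:5]1`. You find C5 bonded to C1 and C3 bonded to O7, so two bonds form, C1-C5 and O7-C3, and a ring closes. C5-C3 drops to a single bond. C1 keeps its bromine, C3 keeps both of its groups, and the link between C1 and N9 is drawn double on this side.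

So much for what you can read off the drawing. What the calculation adds needs two conventions. The level is B3LYP-D3(BJ)/def2-SVP in the gas phase, the energies are given in electronic energy and a barrier is counted from the complex of the two partners, unless something else is named. The bond orders are of Wiberg's kind, in the IAO basis.

Now walk the path from the reactant end, and keep your eye on the pairs C1, C5 and O7, C3. At 1% of the stretch of the path in which the bonds change, the electronic energy at B3LYP-D3(BJ)/def2-SVP in the gas phase is 7.2 kcal/mol above the complex of the two partners, with C1-C5 at 2.55 Å (bond order 0.07), O7-C3 at 2.87 Å (0.04).

Where does the transition state lie? 20% of the stretch of the path in which the bonds change lies before the transition state. Judged by how far the bond changes have come at the transition state, 20% on average (under 40% early, over 60% late), the transition state is early; the per cent of the stretch says where it lies on the way, which is another measure. How high does it stand? It comes to a 10.4 kcal/mol barrier in electronic energy above the complex of the two partners at B3LYP-D3(BJ)/def2-SVP in the gas phase. Next to that stands a 13.8 kcal/mol barrier in electronic energy above the complex of the two partners at ωB97M-V/def2-TZVP//B3LYP-D3(BJ)/def2-SVP in the gas phase.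

Now you can ask about the two new bonds. Do C1-C5 and O7-C3 change together, or one after the other? Along the path C1-C5 changes before O7-C3. C1-C5 reaches half of its change at 33% of the stretch of the path in which the bonds change, and O7-C3 reaches half of its change at 62% of that stretch. Along the path the bonds change in one stage.

Walk on and look again at C1-C5 and O7-C3. At 76% of the stretch of the path in which the bonds change, the electronic energy at B3LYP-D3(BJ)/def2-SVP in the gas phase is 22.7 kcal/mol below the complex of the two partners, with C1-C5 at 1.55 Å (bond order 0.95), O7-C3 at 2.00 Å (0.58). From the point at 76% of that stretch the energy has 22.3 kcal/mol yet to fall to the minimum at the product end of the path. For the step as drawn, the calculation finds a -45.0 kcal/mol reaction energy in electronic energy between the minima at the two ends of the path at B3LYP-D3(BJ)/def2-SVP in the gas phase. On the same geometries the more reliable ωB97M-V/def2-TZVP gives this step a reaction energy of -54.8 kcal/mol.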